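`COC(=O)c1ccc(/[CH:5]=[CH:4]\[CH2:2][O:1][C:7]#[N:8])cc1>>COC(=O)c1ccc([C@@H:5]([CH:4]=[CH2:2])[N:8]=[C:7]=[O:1])cc1`

`CC(C)O/[CH:5]=[CH:4]\[CH2:2][O:1][C:7]#[N:8]>>CC(C)O[C@@H:5]([CH:4]=[CH2:2])[N:8]=[C:7]=[O:1]`

The two reactions shown share their class: either one, taken from left to right as drawn, is a [3,3]-sigmatropic rearrangement of an allylic cyanate or thiocyanate to an isocyanate or isothiocyanate.

One group separates these two structures: the 4-(methoxycarbonyl)phenyl member has a benzene ring on C5 with a methyl ester at the opposite ring position, and the isopropoxy member has an isopropyl ether oxygen on C5. On the left-hand side of each reaction stands an allylic cyanate. Its oxygen O1 is bonded to the methylene carbon C2, C2 is bonded to C4, and C4 is double-bonded to C5. C7 links O1 to N8. On the right-hand side stands an isocyanate, with N8 on C5 and a terminal alkene made up of C4 and C2.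

The bond changes are the same in both reactions. N8-C5 is the new bond, and O1-C2 is lost. C4-C5 drops to a single bond, and C2-C4 rises to a double bond. C7-O1 rises to a double bond, and N8-C7 is triple on the left and double on the right.

The changed group stands directly on C5, an atom whose bonds change, on both sides of each reaction. On the left, C5 is an alkene carbon; on the right, it is a saturated carbon bearing the group, N8, C4 and a hydrogen. In the 4-(methoxycarbonyl)phenyl member a ring carbon is bonded to C5, and the ester lies further off. In the isopropoxy member the ether oxygen is bonded to C5, and the isopropyl carbon and its two methyl groups lie further off.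

Neither the kind of energy nor the medium changes: each number is an electronic reaction energy in the gas phase; right-hand side less left-hand side, taken between the reactant and the product, each at its lowest located minimum: that is either member's reaction energy; reactants and products keep the structures optimised at B3LYP-D3(BJ)/def2-SVP, at whichever level their energy is computed; a difference of 1.0 kcal/mol or less is too close to call; above that, the lower reaction energy is the more negative or less positive one.

At B3LYP-D3(BJ)/def2-SVP the 4-(methoxycarbonyl)phenyl member shows a reaction energy of -27.6 kcal/mol, the isopropoxy member one of -25.0 kcal/mol, so that the 4-(methoxycarbonyl)phenyl member lies 2.6 kcal/mol lower.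

Taken at B3LYP-D3(BJ)/def2-TZVP, the reaction energy is -25.8 kcal/mol in the 4-(methoxycarbonyl)phenyl member's case and -23.7 kcal/mol in the isopropoxy member's; the difference comes to 2.1 kcal/mol, and the lower value belongs to the 4-(methoxycarbonyl)phenyl member.

The isopropoxy member's reaction energy less the 4-(methoxycarbonyl)phenyl member's equals the energy of an exchange on paper, in which the isopropoxy member's reaction runs forwards and the 4-(methoxycarbonyl)phenyl member's backwards.

Putting B3LYP-D3(BJ)/def2-TZVP in place of B3LYP-D3(BJ)/def2-SVP shifts the 4-(methoxycarbonyl)phenyl member's reaction energy by +1.8 kcal/mol and the isopropoxy member's by +1.3 kcal/mol; that takes the difference from +2.6 kcal/mol to +2.1 kcal/mol: a change of 0.5 kcal/mol.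

In this class, where 206 pairs of 148 reactions are counted, signs aside, the median is 2.3 kcal/mol for a reaction energy's shift and 0.4 kcal/mol for a difference's change, and 0.8 kcal/mol bounds the change in eight pairs out of ten; ranking is possible at B3LYP-D3(BJ)/def2-SVP for 152 pairs: at B3LYP-D3(BJ)/def2-TZVP the ranking comes out the same in 145, opposite in none, too close to call in 7; this pair was itself counted.

Looking ahead to the next pair of this class, the difference at B3LYP-D3(BJ)/def2-TZVP can be put equal to the one at B3LYP-D3(BJ)/def2-SVP, a rule that is off by 0.8 kcal/mol or less eight times out of ten; of the 152 ranked pairs the ranking survives in 145; single reaction energies are shifted at least twice as much, 2.3 kcal/mol against 0.4 kcal/mol in the median; the counts compare one setting with the other and give no verdict on either level.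

The rule, applied to this pair, misses by 0.5 kcal/mol, within the 0.8 kcal/mol allowed; the ranking is the same both times: the 4-(methoxycarbonyl)phenyl member lies lower at B3LYP-D3(BJ)/def2-SVP and at B3LYP-D3(BJ)/def2-TZVP.

How often such an estimate holds was counted on some computed cases of the class; for further cases it may hold less often.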